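I begin where the forecaster began, looking at `CO[C@@H:4](C)[CH2:3]CO>>CO/[C:4](C)=[CH:3]\CO.[H][H]` with nothing else in hand. The forecaster thought at once of a four-membered ring of C3, C4, H3 and H4. It reasoned that two hydrogens on neighbouring carbons would have to leave as a pair through that ring. The forecaster argued that such a four-centre arrangement should be forbidden in the orbital sense, so the barrier should be very costly. It reasoned further that two carbon-hydrogen bonds would be traded for one hydrogen molecule and one extra carbon-carbon pi bond, which it judged a net loss of bonding.

Next I take its view of the substituents. The forecaster thought the methoxy group would let an oxygen lone pair spread into the new double bond. It reasoned that the methyl group would also stabilise the alkene, and that both would pull the barrier down somewhat. It expected the hydroxymethyl group to matter little electronically.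

Then the look of the saddle point. The forecaster reasoned that an energy-consuming step should have a product-like, late transition state. It expected the new bond between the two hydrogens to be close to its final length there. It expected C3-H3 to be stretched substantially as well.

Now I read the drawn structures myself. The reactant is `CO[C@@H:4](C)[CH2:3]CO`. The products are `CO/[C:4](C)=[CH:3]\CO` and `[H][H]`. C4-H4 breaks. C3-H3 breaks. H4-H3 forms. C4-C3 rises to a double bond. The reacting atoms form a ring of four. That much I commit to.

The data set of Grambow, Pattanaik and Green reports no path followed down from this saddle point; it checked that the motion of the imaginary mode fits the bonds that change. The saddle point and the energies at B97-D3/def2-mSVP are the set's: electronic energies in the gas phase, each side as the set optimised it, the molecules of a side together as one complex. Ours, at B3LYP-D3(BJ)/def2-SVP on the set's geometries, are the bond orders (Wiberg, IAO basis), the IAO charges and any energy named at that level.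

I take the geometry before anything else. The calculation gives C4-H4 measuring 1.11 Å in the reactant and C3-H3 measuring 1.10 Å. At the saddle point the calculation gives 1.28 Å for H4-H3 and 1.93 Å for C4-H4 and 1.36 Å for C3-H3 at the transition state. For the hydrogen pair on the product side it gives H4-H3 measuring 0.75 Å in the products' complex. On the two breaking bonds: C4-H4 at the transition state, 1.93 Å, is longer than C3-H3, 1.36 Å.

Bond orders next. On the same two bonds: the bond order of C4-H4 at the transition state, 0.18, is smaller than that of C3-H3, 0.36. The calculation also gives H4-H3 with a bond order of 0.21 at the transition state and C4-C3 with a bond order of 1.13. On how far each has come: C4-H4 stands at 80% of its change in bond order, and C3-H3 stands at 62% of its change in bond order. For the new bond, H4-H3 stands at 21% of its change in bond order. On that pair: C3-H3 is further along than H4-H3 at the transition state. As an average, the three forming and breaking bonds have made 54% of their change in bond order on average at the transition state.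

Where does the charge sit? In the reactant the calculation gives H4 with a charge of 0.10 e in the reactant and C4 with a charge of 0.11 e. At the saddle point it gives H4 with a charge of -0.40 e at the transition state and C4 with a charge of 0.37 e. On the other side of the ring it gives C3 with a charge of -0.36 e and H3 with a charge of 0.24 e.

Now the energies. The calculation gives a barrier of 106.7 kcal/mol above the reactant. For the step as a whole it gives a 31.4 kcal/mol reaction energy. For the way back it gives a reverse barrier above the products' complex that comes to 75.3 kcal/mol.

I go through the items one by one. On the barrier: the blind forecast of 104.0 kcal/mol for the barrier was 2.7 kcal/mol too low. On the hydrogen pair: the blind forecast of 1.00 Å for H4-H3 at the transition state was 0.28 Å too short. On the bond at C3: the forecast of 1.55 Å for C3-H3 was 0.19 Å too long. On the position of the saddle point: the blind forecast that the transition state would be late does not hold: this is a central transition state.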